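`Br[C:4]#[N+:9][O-:1].CC[CH:2]=[S:5]`

The single change sits on C4: `[O-][N+]#CBr` carries a bromo group there and `C#[N+][O-]` a hydrogen, while the partner, `CCC=S`, stays the same in both reactions. For the bromo member the step as drawn is `Br[C:4]#[N+:9][O-:1].CC[CH:2]=[S:5]>>CC[C@H:2]1[O:1][N:9]=[C:4](Br)[S:5]1`, and for the hydrogen member it is `[CH:4]#[N+:9][O-:1].CC[CH:2]=[S:5]>>CC[C@@H:2]1[O:1][N:9]=[CH:4][S:5]1`. In each reactant C4 is joined to N9 and N9 to O1, and the partner brings C2 and S5, doubly bonded to each other. C4-S5 forms at one end, O1-C2 forms at the other, and a ring of five atoms closes. The varied group stands directly on C4, an atom that gains a bond; O1 and C2, the atoms of the other new bond, lie further off.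

Three questions are open. What does the change on C4 do to the barrier? Does it reach the bond at its own atom alone, or O1-C2 as well? And where does the step end in each case?

Energies need a footing: the level is ωB97M-V/def2-TZVP//B3LYP-D3(BJ)/def2-SVP in the gas phase and the energies are given in electronic energy, unless something else is named; a barrier is counted from the separated molecules. Across the pair, the calculation has it that going from the hydrogen member to the bromo member lowers the barrier in electronic energy above the separated molecules at ωB97M-V/def2-TZVP//B3LYP-D3(BJ)/def2-SVP in the gas phase by 2.8 kcal/mol, from 4.9 kcal/mol to 2.1 kcal/mol.

Now the two transition states, taken one bond at a time. The change was made at C4, and the bond to look at next is C4-S5. How long is it in each optimised structure? C4-S5 at the transition state of the bromo member, 2.53 Å, is longer than that bond at the transition state of the hydrogen member, 2.45 Å. What about O1-C2, on the opposite side of the forming ring? O1-C2 at the transition state of the bromo member, 2.43 Å, is longer than that bond at the transition state of the hydrogen member, 2.39 Å.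

How far have the two new bonds come, each measured against its own full change? As the measure of that, bond orders are Wiberg bond orders in the IAO basis, at B3LYP-D3(BJ)/def2-SVP. Set side by side in these terms, the two members are about the same in the share of its change in bond order that C4-S5 has made and the share of its change in bond order that O1-C2 has made, all at the transition state. As for the place of the saddle point on the path, the transition state is early in both members.

The step ends in the ring, `CC[C@H:2]1[O:1][N:9]=[C:4](Br)[S:5]1` for the bromo member and `CC[C@@H:2]1[O:1][N:9]=[CH:4][S:5]1` for the hydrogen member, in which S5 and O1 are both bound to C2 and C4 keeps its group. For the two ends of the step, the calculation finds that the reaction energy in electronic energy between the separate, relaxed molecules of the two sides at ωB97M-V/def2-TZVP//B3LYP-D3(BJ)/def2-SVP in the gas phase for the bromo member, -55.9 kcal/mol, is lower than that for the hydrogen member, -49.1 kcal/mol. A second comparison of barriers stands beside the first: the barrier in electronic energy above the separated molecules at B3LYP-D3(BJ)/def2-SVP in the gas phase for the hydrogen member, 1.0 kcal/mol, is higher than that for the bromo member, -2.0 kcal/mol.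

Does the C4-S5 distance at the transition state go along with the barrier in this pair?

In this pair the lower barrier in electronic energy above the separated molecules at ωB97M-V/def2-TZVP//B3LYP-D3(BJ)/def2-SVP in the gas phase goes with the longer C4-S5 distance at the transition state.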